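Notes for later, starting at the reactant end of the path: two separate molecules, with no bond drawn between them. The step as drawn, labels on the reacting atoms:

`O=c1o[cH:4][cH:3][cH:6][c:5]1F.Br[C:7]#[CH:9]>>O=C1O[C@H:4]2[CH:3]=[CH:6][C@:5]1(F)[C:7](Br)=[CH:9]2`

The step drawn here, read from left to right, is a Diels-Alder reaction of a 2-pyrone with an alkyne.

The pyrone on the left is a six-membered ring with one ring oxygen and a carbonyl carbon bonded to that oxygen. Going round from the ring oxygen, away from the carbonyl carbon, the ring carbons run C4, C3, C6, C5, and C5 closes back onto the carbonyl carbon. C4 carries a hydrogen and is bonded to the ring oxygen. C5 carries the fluorine. The alkyne on the right has two carbons: C7 bears the bromine, C9 bears a hydrogen, and C7-C9 is drawn triple.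

On the product side two bonds have formed, C5-C7 and C4-C9, and nothing is drawn as breaking. C7-C9 is drawn double there, with the bromine still on C7, and C6-C3 is drawn double as well. C4 now holds the ring oxygen, C3, C9 and its hydrogen. C5 holds the fluorine, the carbonyl carbon, C6 and C7. The ester link, carbonyl carbon plus ring oxygen, spans C5 and C4 as a bridge.

Convention for these notes: unless something else is named, an energy here is an electronic energy at B3LYP-D3(BJ)/def2-SVP in the gas phase, and a barrier is counted from the complex of the two partners. And for bonds: by bond order is meant the Wiberg bond order in the IAO basis, by charge the IAO charge.

The pairs to watch along the path are C5 with C7 and C4 with C9. 4% into the stretch of the path in which the bonds change, the electronic energy at B3LYP-D3(BJ)/def2-SVP in the gas phase stands at 12.6 kcal/mol above the complex of the two partners; C5-C7 is 2.70 Å long (bond order 0.05), C4-C9 is 2.54 Å long (0.07).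

Where does the transition state lie? The transition state comes at 36% of the stretch of the path in which the bonds change.

How high does the path stand there? The calculation gives a barrier of 21.6 kcal/mol in electronic energy above the complex of the two partners at B3LYP-D3(BJ)/def2-SVP in the gas phase. Next to it goes a barrier of 25.1 kcal/mol in electronic energy above the complex of the two partners at ωB97M-V/def2-TZVP//B3LYP-D3(BJ)/def2-SVP in the gas phase.

How far have the two forming bonds come there, by bond order? The two forming bonds have made 30% of their change in bond order at the transition state, on average: by that measure (under 40% early, over 60% late) it is early; where it lies on the way, in per cent of the stretch, is another measure. The path runs in one stage.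

Past the saddle point, look again at C5-C7 and C4-C9. 48% into the stretch of the path in which the bonds change, the electronic energy at B3LYP-D3(BJ)/def2-SVP in the gas phase stands at 18.7 kcal/mol above the complex of the two partners; C5-C7 is 2.26 Å long (bond order 0.39), C4-C9 is 2.02 Å long (0.55).

The point at 48% of that stretch is not the path's end: its energy stands 56.2 kcal/mol above the minimum at the product end of the path. The calculation gives the step a -37.5 kcal/mol reaction energy in electronic energy between the minima at the two ends of the path at B3LYP-D3(BJ)/def2-SVP in the gas phase.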